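Consider `CC[C@H:9]([O:3][CH:5]=[CH2:7])[C:8]#[C:4]C>>CC[CH:9]=[C:8]=[C:4](C)[CH2:7][CH:5]=[O:3]`. The structures as drawn already say a good deal. C9 carries an ethyl group and one hydrogen, and it is a stereocentre, bonded to O3 and to C8, one carbon of the alkyne. The other alkyne carbon, C4, bears a methyl group. O3 carries a vinyl group, with C5 next to the oxygen and C7 as the methylene end. Reading along the connections, C7, C5, O3, C9, C8 and C4 make an open chain of six atoms, with C7 and C4 at its two ends. Comparing the two sides of the arrow, C7-C4 forms and O3-C9 breaks. C5-O3 rises to a double bond, so the oxygen ends up in an aldehyde group. C7-C5 drops to a single bond. C9-C8 gains double-bond character. C8-C4, a triple bond on the left, is drawn as a double bond on the right, which leaves C9, C8 and C4 as an allene with the ethyl group on C9 and the methyl group on C4. At the transition state, the reacting atoms form a ring of six atoms.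

As drawn, from left to right, this step is a propargyl Claisen-type [3,3]-sigmatropic rearrangement to an allene. In the computed transition state, the group on the carbon losing its bond to oxygen is pseudo-equatorial: seen along the breaking bond, it lies farther than that carbon's hydrogen from the carbon beyond the oxygen; the pseudo-axial arrangement was not computed, so this barrier is that of the pseudo-equatorial arrangement alone and is not shown to be the reaction's lowest.

Three matters stay open. How high does the saddle point stand above the reactant? What becomes of that number when the same geometries are taken to other levels? And where does the step end relative to its start?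

A barrier is a number tied to a convention, and the convention comes in now. The level is ωB97M-V/def2-TZVP//B3LYP-D3(BJ)/def2-SVP in the gas phase and the energies are given in electronic energy, unless something else is named; a barrier is counted from the reactant at its lowest located minimum. The calculation arrives at a 32.2 kcal/mol barrier in electronic energy above the reactant at its lowest located minimum at ωB97M-V/def2-TZVP//B3LYP-D3(BJ)/def2-SVP in the gas phase.

The same saddle point carries other values once the method of evaluating the energy changes. For this step, on the geometries optimised at B3LYP-D3(BJ)/def2-SVP, the saddle point's and those of the minima on both sides, the barrier in electronic energy above the reactant at its lowest located minimum in the gas phase comes to 26.8 kcal/mol at B3LYP-D3(BJ)/def2-SVP, 24.5 kcal/mol at B3LYP-D3(BJ)/6-31G(d), 33.4 kcal/mol at ωB97X-D/def2-SVP, 32.4 kcal/mol at ωB97X-D/def2-TZVP and 32.2 kcal/mol at ωB97M-V/def2-TZVP.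

Each value can also be read as a shift against the level on which the geometries were optimised. In one comparison, going from B3LYP-D3(BJ)/def2-SVP to B3LYP-D3(BJ)/6-31G(d)//B3LYP-D3(BJ)/def2-SVP, in electronic energy in the gas phase, lowers the barrier, counted from the reactant at its lowest located minimum, by 2.3 kcal/mol. In a second, going from B3LYP-D3(BJ)/def2-SVP to ωB97X-D/def2-SVP//B3LYP-D3(BJ)/def2-SVP, in electronic energy in the gas phase, raises the barrier, counted from the reactant at its lowest located minimum, by 6.6 kcal/mol. In a third, going from B3LYP-D3(BJ)/def2-SVP to ωB97X-D/def2-TZVP//B3LYP-D3(BJ)/def2-SVP, in electronic energy in the gas phase, raises the barrier, counted from the reactant at its lowest located minimum, by 5.6 kcal/mol.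

That leaves the end of the path, the product `CCC=C=C(C)CC=O`. The step shows a reaction energy in electronic energy between the minima at the two ends of the path at B3LYP-D3(BJ)/def2-SVP in the gas phase that comes to -19.8 kcal/mol. The calculation reaches a reaction energy in electronic energy between the minima at the two ends of the path at ωB97M-V/def2-TZVP//B3LYP-D3(BJ)/def2-SVP in the gas phase that comes to -18.4 kcal/mol.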